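How high is the barrier when a fluorinated benzene ring swings past the ring it is bonded to? We put the drawings on the board: `c1[c:4]([F:5])[c:1]([c:7](cc1F)[F:11])-[c:9]1[c:10](-[c:12]2[cH:8]cc(nc2)Cl)[c:6](nn[c:3]1[Cl:2])C`, molecule A, and `n1c(c[cH:20][c:19](-[n:22]2cn[c:15]([c:18]2-[c:13]2[c:17]([F:14])cc(F)c[c:16]2[F:23])[Cl:21])c1)Cl`, molecule B. In each the step is a turn about the bond between two aromatic rings, through the plane. At the moving part we see the same benzene ring in both drawings, with a fluorine on each carbon flanking the axis and another fluorine opposite the axis carbon. Behind both energies and geometries stands a neural network potential named OrbMol v2. The partner ring is where the drawings part ways: molecule A carries a pyridazine ring, attached through C9, and molecule B carries an imidazole ring, attached through C18. Both flanks of the partner axis atom are carbons in molecule A, while in molecule B a ring nitrogen takes up a flank. The molecules differ in more than the groups next to the axis. We take molecule A first and write its flanking groups on the board. Around C9-C1 of molecule A, C10 bears an aryl ring, C3 bears a chlorine, C7 bears a fluorine and C4 bears a fluorine. Now we swing the benzene ring through. Going through the plane brings C3 of molecule A past C7 and C10 past C4. The zero is the first minimum, in gas-phase electronic energy. On that scale we find a barrier of 35.6 kcal/mol for molecule A. A single starting conformer stands behind each barrier. Now we follow the geometry along the path. Before the turn the twist about C9-C1 of molecule A is about 75°, at the saddle point 4°, after the turn about 75°. The torsion C3-C9-C1-C4 of molecule A measures 172° at the saddle. Next we look at each flank in turn. Where C3 of molecule A passes C7, the nearest approach is Cl2···F11 at 2.62 Å. Where C10 of molecule A passes C4, C12···F5 closes to 2.47 Å at the saddle. At the axis itself we read off the bond and an angle. Before the turn C9-C1 of molecule A is 1.48 Å, at the saddle point 1.49 Å, after the turn 1.48 Å. The angle C9-C1-C7 of molecule A is 122° before the turn, 126° in the transition structure and 122° after the turn. The group joined through C10-C12 of molecule A turns as well. The end of molecule A lies at 0.0 kcal/mol against the start, which counts as level. Turning to the second drawing, we read its axis the same way, with the imidazole ring in place of the pyridazine ring. Next to the axis of molecule B, C15 bears a chlorine, N22 bears an aryl ring, C17 bears a fluorine and C16 bears a fluorine. Going through the plane brings C17 of molecule B past N22 and C16 past C15. The same search yields a saddle point 21.8 kcal/mol above the start for molecule B. The potential was fitted to ωB97M-V in def2-TZVPD. We walk this path as we walked the first. The angle between the two ring planes of molecule B is about 60° before the turn, 6° at the transition state and about 60° after the turn. At the transition state the torsion C17-C13-C18-C15 of molecule B comes to 180°. Where C17 of molecule B passes N22, the nearest approach is F14···C19 at 2.46 Å. Where C16 of molecule B passes C15, the nearest approach is F23···Cl21 at 2.65 Å. C13-C18 of molecule B reads 1.49 Å in the transition state, against 1.46 Å before the turn and 1.46 Å after the turn. Before the turn the angle C17-C13-C18 of molecule B is 122°, at the transition state 126°, after the turn 122°. A turn about N22-C19 of molecule B comes with the motion. End minus start of molecule B is 0.1 kcal/mol, too little to call one the lower. A single saddle point was located per molecule, and more may exist. We now set both barriers side by side on the board. The barrier of molecule A is 13.8 kcal/mol higher than that of molecule B.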